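I start at the fork. The same two molecules go in every time: the diene `Cl[C:4]1=[CH:9][CH:2]=[CH:8]C1` and the alkene `N#C[CH:6]=[CH2:7]`. The chlorine sits on C4, one end of the diene. The other end is C8. The cyano group sits on C6 of the alkene, and C7 is the methylene end.

Two choices multiply into four paths. The alkene can be turned either way round. In the ortho paths the new bonds are C4-C6 and C8-C7, and the cyano carbon ends up next to the chlorine carbon. In the meta paths the new bonds are C4-C7 and C8-C6. Each orientation then comes as exo and as endo. The remaining changes are common to all four: C9-C2 rises to a double bond, while C4-C9, C2-C8 and the alkene bond between C6 and C7 each drop to a single bond. The reacting atoms form a ring of six at every transition state.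

My questions are these. How far apart are the forming bonds at each saddle point? How evenly do they develop? How high is each barrier?

I take exo ortho, which leads to `N#C[C@@H:6]1[CH2:7][C@H:8]2[CH:2]=[CH:9][C@:4]1(Cl)C2`. In its optimised structure, C8-C7 at the transition state of the exo ortho path, 2.06 Å, is shorter than C4-C6, 2.45 Å. A word on the measure of progress: the bond orders are of Wiberg's kind, in the IAO basis, at B3LYP-D3(BJ)/def2-SVP. By that measure, at the transition state of the exo ortho path, C4-C6 is less advanced than C8-C7, and the two forming bonds have made 37% of their change in bond order on average at the transition state of the exo ortho path.

Next, exo meta, leading to `N#C[C@@H:6]1[CH2:7][C@@:4]2(Cl)[CH:9]=[CH:2][C@@H:8]1C2`. Here C4-C7 at the transition state of the exo meta path, 2.11 Å, is shorter than C8-C6, 2.35 Å. Also, the two forming bonds have made 38% of their change in bond order on average at the transition state of the exo meta path.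

Next, endo meta, leading to `N#C[C@@H:6]1[CH2:7][C@:4]2(Cl)[CH:9]=[CH:2][C@H:8]1C2`. I find that C8-C6 at the transition state of the endo meta path, 2.35 Å, is longer than C4-C7, 2.12 Å. On progress, the two forming bonds have made 38% of their change in bond order on average at the transition state of the endo meta path.

Then endo ortho, leading to `N#C[C@H:6]1[CH2:7][C@H:8]2[CH:2]=[CH:9][C@:4]1(Cl)C2`. At this saddle point C8-C7 at the transition state of the endo ortho path, 2.09 Å, is shorter than C4-C6, 2.39 Å. And the two forming bonds have made 37% of their change in bond order on average at the transition state of the endo ortho path.

Where on the way do these saddle points lie? The calculation finds that the transition state is early in all four paths.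

How evenly do the two new bonds develop in each path? The four line up, in rising order of the synchronicity at the transition state: the exo ortho path, 0.73, and the endo ortho path, 0.76, about the same; the endo meta path, 0.84, and the exo meta path, 0.84, about the same.

Now I need energies. The convention: what follows is electronic energy at ωB97M-V/def2-TZVP on geometries from B3LYP-D3(BJ)/def2-SVP in the gas phase wherever nothing else is named, with each barrier counted from the separated molecules. The four barriers come out in rising order of the barrier in electronic energy above the separated molecules at ωB97M-V/def2-TZVP//B3LYP-D3(BJ)/def2-SVP in the gas phase: the endo ortho path, 14.2 kcal/mol, and the endo meta path, 14.4 kcal/mol, and the exo meta path, 14.5 kcal/mol, and the exo ortho path, 15.1 kcal/mol, about the same. The spread is a range of 0.9 kcal/mol between the lowest and the highest value of the barrier in electronic energy above the separated molecules at ωB97M-V/def2-TZVP//B3LYP-D3(BJ)/def2-SVP in the gas phase in the series.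

What about the two ends of that spread? Computed, the barrier in electronic energy above the separated molecules at ωB97M-V/def2-TZVP//B3LYP-D3(BJ)/def2-SVP in the gas phase of the endo ortho path and that of the exo ortho path lie 0.9 kcal/mol apart, which counts as about the same.

I check where the paths end. Exo ortho has a reaction energy on the exo ortho path of -31.3 kcal/mol in electronic energy between the separate, relaxed molecules of the two sides at ωB97M-V/def2-TZVP//B3LYP-D3(BJ)/def2-SVP in the gas phase. Endo meta has a reaction energy on the endo meta path of -32.7 kcal/mol in electronic energy between the separate, relaxed molecules of the two sides at ωB97M-V/def2-TZVP//B3LYP-D3(BJ)/def2-SVP in the gas phase.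

Now the two endo paths side by side: the barrier in electronic energy above the separated molecules at ωB97M-V/def2-TZVP//B3LYP-D3(BJ)/def2-SVP in the gas phase of the endo meta path and that of the endo ortho path lie 0.2 kcal/mol apart, which counts as about the same. The verdict: the endo ortho path and the endo meta path lie too close to name a winner.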